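The two reactants, `[CH2:6]=[C:4](C)[CH2:3][N:1]([CH3:7])CO` and `[CH2:6]=[C:4](C)[CH2:3][N:1]([CH3:7])C=O`, share a tertiary nitrogen N1 that bears a methyl group with carbon C7, a methallyl group attached through C3, and one further group. That further group is the only thing changed: hydroxymethyl in one member, formyl in the other. It sits directly on N1, an atom of the reacting set, and its own atoms take no part in the bond changes. The labelled reaction of the hydroxymethyl member is `C[C:4](=[CH2:6])[CH2:3][N:1](CO)[CH3:7]>>C[C:4]([CH3:6])=[CH2:3].OC[N:1]=[CH2:7]`. Read off the drawing, hydrogen H7 is bonded to C7 in the reactant and to C6 in the product. C6-H7 forms, C7-H7 breaks and N1-C3 breaks. C7-N1 rises to a double bond, C4-C3 rises to a double bond, and C6-C4 drops to a single bond. The reacting atoms form a ring of six atoms at the transition state, and two molecules result, an alkene and an imine that keeps the varied group on nitrogen.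

From the structures one would expect the lone pair on nitrogen to matter. The forecaster reasoned that this pair feeds the new double bond to carbon while the bond to the allyl carbon loosens. The forecaster argued that a formyl group would draw the pair toward its carbonyl oxygen, so that the pair should assist the changing bonds to a smaller extent. It reasoned that the delocalisation in the formyl reactant would be given up as nitrogen turns into an imine nitrogen, which should add to that member's barrier. The hydroxymethyl group was thought to be a saturated group that would leave the nitrogen donating.

For the energies, barriers are counted from the reactant as the data set optimised it on its own; unless something else is named they are given in electronic energy, in the gas phase, at B3LYP-D3/TZVP. The energies are the RGD1 data set's own, at B3LYP-D3/TZVP; the set assigned each saddle point to its reaction with a trained classifier and reports no path followed from any of them at a DFT level; bond orders and charges are ours, at B3LYP-D3(BJ)/def2-SVP on the data set's geometries. The calculation gives the effect of the change directly: the barrier in electronic energy at B3LYP-D3/TZVP in the gas phase (above the reactant as the data set optimised it on its own) of the formyl member lies 3.4 kcal/mol above that of the hydroxymethyl member. On which member comes out where: the blind forecast that the hydroxymethyl member would have the lower barrier holds: the barrier in electronic energy at B3LYP-D3/TZVP in the gas phase (above the reactant as the data set optimised it on its own) for the formyl member, 57.4 kcal/mol, is higher than that for the hydroxymethyl member, 54.0 kcal/mol. On the size of the difference: the blind forecast of 5.0 kcal/mol for the gap by which the hydroxymethyl member would lie below the other, both barriers taken in electronic energy at B3LYP-D3/TZVP in the gas phase (above the reactant as the data set optimised it on its own), came out 1.6 kcal/mol too large, which counts as a hit.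

Next come the two saddle points, where bond orders are Wiberg bond orders in the IAO basis, at B3LYP-D3(BJ)/def2-SVP on the data set's geometries. The varied group stands on N1. The bond of that atom that breaks is taken up at once: the share of its change in bond order that N1-C3 has made at the transition state of the hydroxymethyl member, 24%, is smaller than the share of its change in bond order that C3-N1 has made at the transition state of the formyl member, 60%. For the hydrogen on the methyl carbon next to nitrogen, the share of its change in bond order that H7-C7 has made at the transition state of the formyl member, 52%, is smaller than the share of its change in bond order that C7-H7 has made at the transition state of the hydroxymethyl member, 78%. Within the hydroxymethyl member, at the transition state of the hydroxymethyl member, C7-H7 is further along than N1-C3, and at the transition state of the hydroxymethyl member, C7-H7 and C6-H7 are about equally far along. Within the formyl member, H7-C7 and C6-H7 are about equally far along at the transition state of the formyl member. On how evenly the bonds change, the synchronicity at the transition state of the formyl member, 0.94, is larger than that at the transition state of the hydroxymethyl member, 0.70. Averaged over the three bonds, the mean share of their change in bond order that the three forming and breaking bonds have made at the transition state of the formyl member, 54%, is smaller than that at the transition state of the hydroxymethyl member, 60%, and the transition state is central in both members. For the product side, the reaction energy in electronic energy at B3LYP-D3/TZVP in the gas phase (between the molecules of the two sides, each as the data set optimised it on its own) for the hydroxymethyl member, 14.6 kcal/mol, is lower than that for the formyl member, 28.5 kcal/mol. The remaining bond is the one that receives the hydrogen: the share of its change in bond order that C6-H7 has made at the transition state of the formyl member, 49%, is smaller than that at the transition state of the hydroxymethyl member, 77%. Which share of change in C6-H7 goes with which barrier? In this pair the lower barrier in electronic energy at B3LYP-D3/TZVP in the gas phase goes with the larger share of its change in bond order that C6-H7 has made at the transition state.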